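What do the four paths share? All start from the diene `FC(F)(F)[C:3]([CH:7]=[CH2:8])=[CH2:6]` and the alkene `C/[CH:4]=[CH:5]/C#N`. The diene carries a trifluoromethyl group on C3; the alkene carries a methyl group on C4 and a cyano group on C5. In each path the reacting atoms form a ring of six atoms at the transition state, and two new carbon-carbon bonds close a cyclohexene. Inside the diene, C8-C7 drops to a single bond, C3-C6 drops to a single bond, and C7-C3 rises to a double bond. The alkene bond between C4 and C5 drops to a single bond.

Where is the fork? One choice is which end of the diene meets which end of the alkene. On the two meta paths C8-C4 forms and C6-C5 forms, as in `FC(F)(F)[C:3]([CH:7]=[CH2:8])=[CH2:6].C/[CH:4]=[CH:5]/C#N>>C[C@H:4]1[CH2:8][CH:7]=[C:3](C(F)(F)F)[CH2:6][C@@H:5]1C#N`. On the two para paths C8-C5 forms and C6-C4 forms, as in `FC(F)(F)[C:3]([CH:7]=[CH2:8])=[CH2:6].C/[CH:4]=[CH:5]/C#N>>C[C@H:4]1[CH2:6][C:3](C(F)(F)F)=[CH:7][CH2:8][C@@H:5]1C#N`. The other choice is the shape of the transition state, endo or exo, and it doubles each pairing. What has to be known, then? How long are the two new bonds at each saddle point, how far have they come, how evenly do they change, and how high is each barrier from the common zero?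

Take the endo meta path. The optimised saddle point shows that C6-C5 at the transition state of the endo meta path, 2.32 Å, is longer than C8-C4, 2.20 Å. A word on progress needs a definition: bond orders are Wiberg bond orders in the IAO basis, at B3LYP-D3(BJ)/def2-SVP. By that yardstick on average the two forming bonds stand at 35% of their change in bond order at the transition state of the endo meta path, and this geometry comes with a synchronicity of 0.90 at the transition state of the endo meta path.

Next the exo para path, where the partners of C8 and C6 are exchanged. Here C8-C5 at the transition state of the exo para path, 2.40 Å, is longer than C6-C4, 2.12 Å. As for progress, on average the two forming bonds stand at 37% of their change in bond order at the transition state of the exo para path, and the calculation assigns a synchronicity of 0.83 at the transition state of the exo para path.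

The exo meta path makes the bonds of the endo meta path through the other shape. In its saddle point C6-C5 at the transition state of the exo meta path, 2.35 Å, is longer than C8-C4, 2.17 Å. For this path on average the two forming bonds stand at 36% of their change in bond order at the transition state of the exo meta path, beside a synchronicity of 0.89 at the transition state of the exo meta path.

The endo para path remains. In this one C8-C5 at the transition state of the endo para path, 2.39 Å, is longer than C6-C4, 2.15 Å. Its bond orders say that on average the two forming bonds stand at 35% of their change in bond order at the transition state of the endo para path, with a synchronicity of 0.84 at the transition state of the endo para path.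

Where on the way from reactants to product do these four saddle points stand? According to the computed bond orders, the transition state is early in all four paths.

Geometry alone gives no height. Before any energy is named, the convention has to be fixed: unless something else is named, an energy here is an electronic energy at ωB97M-V/def2-TZVP on geometries from B3LYP-D3(BJ)/def2-SVP in the gas phase, and a barrier is counted from the separated molecules. How do the four barriers line up? The computed values stand in rising order of the barrier in electronic energy above the separated molecules at ωB97M-V/def2-TZVP//B3LYP-D3(BJ)/def2-SVP in the gas phase: the exo meta path, 18.8 kcal/mol, and the exo para path, 19.0 kcal/mol, about the same; the endo para path, 20.8 kcal/mol, and the endo meta path, 21.3 kcal/mol, about the same. How wide is the whole spread? The series has a range of 2.5 kcal/mol between the lowest and the highest value of the barrier in electronic energy above the separated molecules at ωB97M-V/def2-TZVP//B3LYP-D3(BJ)/def2-SVP in the gas phase in the series.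

Do the products tell the paths apart? The meta paths give `C[C@H]1CC=C(C(F)(F)F)C[C@@H]1C#N`; the exo para path gives `C[C@H]1CC(C(F)(F)F)=CC[C@@H]1C#N` and the endo para path `C[C@@H]1CC(C(F)(F)F)=CC[C@H]1C#N`. These two para products are mirror images, and the hand drawn is arbitrary: each path gives both enantiomers of its product. The energies of reaction stand in rising order of the reaction energy in electronic energy between the separate, relaxed molecules of the two sides at ωB97M-V/def2-TZVP//B3LYP-D3(BJ)/def2-SVP in the gas phase: the endo para path, -48.7 kcal/mol, and the exo para path, -48.7 kcal/mol, and the endo meta path, -48.4 kcal/mol, and the exo meta path, -48.4 kcal/mol, about the same.

What does a change of shape mean within the meta pairing? In the calculation the barrier in electronic energy above the separated molecules at ωB97M-V/def2-TZVP//B3LYP-D3(BJ)/def2-SVP in the gas phase of the endo meta path lies 2.5 kcal/mol above that of the exo meta path. And against the endo para path? There the barrier in electronic energy above the separated molecules at ωB97M-V/def2-TZVP//B3LYP-D3(BJ)/def2-SVP in the gas phase of the endo para path lies 2.0 kcal/mol above that of the exo meta path.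

What remains is the pair of exo paths, which differ in the pairing of the ends. For these two, the barrier in electronic energy above the separated molecules at ωB97M-V/def2-TZVP//B3LYP-D3(BJ)/def2-SVP in the gas phase of the exo para path and that of the exo meta path lie 0.2 kcal/mol apart, which counts as about the same. On the question of a verdict, the exo meta path and the exo para path lie too close to name a winner.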